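`Cl/[CH:7]=[CH:5]/[CH+][C:8](c1ccccc1)=[CH2:4]`

Bonds C4-C7, C4-C8 and C5-C7 are the ones to watch in `Cl/[CH:7]=[CH:5]/[CH+][C:8](c1ccccc1)=[CH2:4]>>Cl[C@H:7]1[CH2:4][C+:8](c2ccccc2)C=[CH:5]1`. The step drawn here, read from left to right, is a 4 pi electrocyclic ring closure of a pentadienyl cation. The reactant is an open chain of five carbons with a phenyl group on it and a formal positive charge, and apart from the phenyl group it has no ring. Starting from the chlorine end, the chain runs C7, C5, an unlabelled carbon, C8 and C4. C7 bears the chlorine and one hydrogen, and a double bond joins it to C5, with the chlorine and the rest of the chain drawn trans across it. The unlabelled carbon bears one hydrogen and the formal positive charge. C8 bears the phenyl group and has no hydrogen, and a double bond joins it to C4. C4 is a methylene end with two hydrogens. The two ends of the chain are C7 and C4, and these are the atoms that get joined. C4-C7 forms and closes a five-membered ring of carbons. C4-C8 drops to a single bond, and C5-C7 drops to a single bond. In the product, C4 is a ring methylene. C7 keeps its chlorine and hydrogen and is a stereocentre, drawn as one enantiomer. C8 keeps the phenyl group and now bears the formal positive charge. The one double bond drawn in the new ring joins C5 to the unlabelled carbon.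

Geometries from B3LYP-D3(BJ)/def2-SVP; on them electronic energies in the gas phase, barriers from the reactant at its lowest located minimum. 8.5 kcal/mol at M06-2X/def2-TZVP, 7.4 kcal/mol at ωB97M-V/def2-TZVP: this step's barrier moves by -1.1 kcal/mol between the two. For that change the class's median is -1.2 kcal/mol over 188 steps computed alike; eight of ten lie between -1.7 kcal/mol and -0.8 kcal/mol; this step lies inside that span. Add the class's median to a barrier at M06-2X/def2-TZVP: in eight of ten or more of these steps the sum lay within 0.5 kcal/mol of the barrier at ωB97M-V/def2-TZVP; on a next step of the class allow for as much. On this step itself 8.5 kcal/mol with the median added gives 7.3 kcal/mol, 0.1 kcal/mol from the 7.4 kcal/mol at ωB97M-V/def2-TZVP: within that allowance; with nothing added the two barriers lie 1.1 kcal/mol apart; this step is itself among the 188 steps counted.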